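How high is the barrier for `CC[C:7]1=[CH:4][CH2:6][CH:9]=[C:8](C)[CH2:11]1>>CC[c:7]1[cH:4][cH:6][cH:9][c:8](C)[cH:11]1.[H][H]`, and what does its transition state look like?

The forecaster thought at first sight that H6 and H11 would leave the ring together in one concerted move. As drawn, from left to right, this step is a loss of dihydrogen from a cyclohexa-1,4-diene to an arene.

Let us go through the drawing slowly, because everything else starts from it. The diene is a six-membered ring with an ethyl group and a methyl group on it. C6 and C11 are its two saturated carbons, and each carries two hydrogens. C6 carries H6 and C11 carries H11, the two hydrogens that leave. The double bonds are drawn at C4-C7 and C8-C9, and the ethyl group stands on C7 while the methyl group stands on C8. Three drawn bonds are at stake: H6-H11 forms, and H6-C6 and C11-H11 break.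

Now follow the forecaster's line of thought from there. The forecaster reasoned that two strong bonds to hydrogen must stretch substantially before the new H6-H11 bond pays anything back. It reasoned that the drive toward the arene would arrive only late along the path. The forecaster judged that the ethyl and methyl groups should count for little, since neither takes part in the bond changes. The forecaster inferred a figure for the barrier from these points. The forecaster pictured H6-C6 and C11-H11 at the transition state as stretched well past a normal bond and still unbroken. It pictured H6-H11 as noticeably longer than in free dihydrogen. The forecaster expected that balance of partly broken and partly formed bonds to stand in the middle of the path.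

Now you can set those thoughts beside the calculation, and a word on its energies comes before anything else: what follows is free energy (harmonic, 1 atm) at ωB97M-V/def2-TZVP on geometries from B3LYP-D3(BJ)/def2-SVP in the gas phase wherever nothing else is named, with each barrier counted from the minimum at the reactant end of the path. Your question about the height comes next. In the calculation, the barrier in free energy (harmonic, 1 atm) above the minimum at the reactant end of the path in the gas phase, always with the saddle point and the minima on both sides as optimised at B3LYP-D3(BJ)/def2-SVP, comes to 42.6 kcal/mol at B3LYP-D3(BJ)/def2-SVP, 43.1 kcal/mol at B3LYP-D3(BJ)/def2-TZVP, 42.7 kcal/mol at PBE0-D3(BJ)/def2-SVP, 42.6 kcal/mol at PBE0-D3(BJ)/def2-TZVP and 46.3 kcal/mol at ωB97M-V/def2-TZVP. The blind forecast of 44.0 kcal/mol for the barrier in free energy (harmonic, 1 atm) above the minimum at the reactant end of the path at ωB97M-V/def2-TZVP//B3LYP-D3(BJ)/def2-SVP in the gas phase was 2.3 kcal/mol too low. Across the step as drawn, the calculation has a -8.3 kcal/mol reaction energy in free energy (harmonic, 1 atm) between the minima at the two ends of the path at ωB97M-V/def2-TZVP//B3LYP-D3(BJ)/def2-SVP in the gas phase.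

You may also ask what a surrounding medium does to that climb. Going from the gas phase to the SMD (solvation model based on density) continuum model of toluene at B3LYP-D3(BJ)/def2-SVP, in electronic energy, moves the barrier, counted from the reactant at its lowest located minimum, by 0.2 kcal/mol, which counts as about the same. Going from the gas phase to the SMD (solvation model based on density) continuum model of acetonitrile at B3LYP-D3(BJ)/def2-SVP, in electronic energy, moves the barrier, counted from the reactant at its lowest located minimum, by 0.1 kcal/mol, which counts as about the same.

Now for the structures along the path, starting at the beginning. The optimised reactant has H6-C6 at 1.11 Å at the reactant end of the path and C11-H11 at 1.11 Å. Turning to the forming bond, the saddle point of the path has H6-H11 at 1.03 Å at the transition state. The forecast of 1.05 Å for H6-H11 was 0.02 Å too long, which counts as a hit. The molecule that departs ends up with H6-H11 at 0.76 Å at the product end of the path.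

Back on the ring, the two breaking bonds appear as H6-C6 at 1.51 Å at the transition state and C11-H11 at 1.50 Å. The forecast of 1.45 Å for C11-H11 was 0.05 Å too short, which counts as a hit.

Bond orders and charges give a second view of the same structure, and here the charges are IAO charges and the bond orders are of Wiberg's kind, in the IAO basis, at B3LYP-D3(BJ)/def2-SVP. The three bonds at stake show H6-H11 with a bond order of 0.43 at the transition state, H6-C6 with a bond order of 0.46 and C11-H11 with a bond order of 0.46. Around C6, the ring has C6-C4 with a bond order of 1.19 and C6-C9 with a bond order of 1.19. Around C11, it has C7-C11 with a bond order of 1.17 and C11-C8 with a bond order of 1.17. The two bonds drawn double in the diene stand at C4-C7 with a bond order of 1.66 and C8-C9 with a bond order of 1.66.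

The departing hydrogens carry 0.13 e on H6 at the reactant end of the path and 0.12 e on H11. In the transition state they carry 0.02 e on H6 at the transition state and 0.03 e on H11.

That leaves the last part of your question, the look of the transition state. On the ring side, H6-C6 has covered 51% of the way to its product bond order, and C11-H11 has covered 50% of the way to its product bond order. H6-C6 and C11-H11 are about equally far along at the transition state. On the side of the new bond, H6-H11 has covered 43% of the way to its product bond order at the transition state. Following the whole path, along the path H6-C6 and C11-H11 change together, and the path runs in one stage. Counting all three, the three forming and breaking bonds have made 48% of their change in bond order on average at the transition state. The blind forecast that the transition state would be central holds: this is a central transition state.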